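`Oc1nc2nonc2nc1Nc1ccc(OC(F)(F)F)c[c:3]1[Br:2].[Cu:1]<-1(<-[n]2c(cccc2)-c2cccc[n]21)[N:4]1CCCC1=O`

The organic partner is an aryl bromide, its bromine Br2 bound at ring carbon C3, and it meets a copper complex: `Oc1nc2nonc2nc1Nc1ccc(OC(F)(F)F)c[c:3]1[Br:2].[Cu:1]<-1(<-[n]2c(cccc2)-c2cccc[n]21)[N:4]1CCCC1=O>>[Cu:1]<-1(<-[n]2c(-c3[n]1cccc3)cccc2)([c:3]1c(ccc(c1)OC(F)(F)F)Nc1nc2c(nc1O)non2)([N:4]1C(=O)CCC1)[Br:2]`. On the ring, the carbon next to C3 carries an amino nitrogen linked to a pyrazine ring, which is fused to an oxadiazole ring and bears a hydroxyl group, and a trifluoromethoxy group sits further round the ring. The two drawn molecules form one complex at the start. The aryl halide is not yet bound to Cu1 at the start, and its approach is part of the climb. The ligands on Cu1 at the start include bipyridine and a deprotonated pyrrolidinone. In the drawing Cu1-C3 and Cu1-Br2 form while C3-Br2 breaks. What happens here is the cleavage of an aryl-halogen bond at a neutral copper complex, an oxidative addition. The complex was treated as a singlet at all three points. Coordinates and energies were obtained with OrbMol v2, a neural network potential. The forecast and the calculation can now be set side by side.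

The forecaster saw the drawing, the kind of step, the method and a note on the starting form, but no number. The forecaster judged the metal electron rich, with the amide nitrogen N4 as the strongest donor driving the attack on C3. It reasoned that the bipyridine made for a crowded product and that copper resisted giving up its filled shell, which made the step costly. It expected the trifluoromethoxy group and the electron-poor fused heterocycle to make the C3-Br2 bond more receptive to back-donation than in a plain aryl bromide, while the ortho group added bulk near C3. It also reasoned that acidic hydrogens of that group might hold the amide oxygen or N4 at the start, stabilising the reference and raising the apparent barrier, and that nothing around the complex rewarded charge separation at the transition state. It judged the step uphill, with a strong Cu1-C3 bond and a weaker Cu1-Br2 bond replacing a fairly strong carbon-bromine bond. It placed the saddle point late and three-centred, with Cu1-C3 almost formed and C3-Br2 well stretched.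

OrbMol v2 was fitted to ωB97M-V/def2-TZVPD, and a small network taught at that level on like steps corrected the electronic energies. The electronic energies hold no zero-point energy. Energies are gas-phase electronic energy, counted from the starting form, unless noted. The step passes over a 25.0 kcal/mol barrier in electronic energy. One conformer and arrangement of the partners was followed, and a lower one may exist. On the barrier in electronic energy the forecaster said 28.0 kcal/mol, which is 3.0 kcal/mol too high. The step ends 18.1 kcal/mol above its start in electronic energy. The guess for the end minus the start in electronic energy, 12.0 kcal/mol, proved 6.1 kcal/mol too low. The end state then faces 6.9 kcal/mol in electronic energy for the reverse step. Thermal terms were taken from the potential without the correction. The free energy profile carries a free energy barrier of 23.4 kcal/mol at 298 K and one atmosphere (low modes treated after Grimme), and in free energy at 298 K the end lies at 16.2 kcal/mol against the start.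

The geometry of the three points comes next. C3-Br2 goes from 1.90 Å in the first minimum to 2.24 Å at the transition state and to 2.85 Å in the second minimum. The guess for C3-Br2 at the transition state, 2.20 Å, lay 0.04 Å too short. Cu1-C3 is 2.06 Å at the saddle and 1.89 Å in the second minimum. The guess of 1.99 Å for Cu1-C3 at the transition state turned out 0.07 Å too short. Cu1-Br2 is 2.39 Å at the saddle and 2.30 Å in the second minimum. Cu1-N4 is 1.95 Å in the transition state and 1.89 Å in the second minimum. Around the metal, the angles complete the picture. The angle C3-Cu1-Br2 is 60° in the transition structure and 85° in the second minimum. The angle N4-Cu1-C3 passes from 93° at the saddle point to 85° in the second minimum. At the end of this step one nitrogen of the chelating ligand is held only loosely by copper.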